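Bonds to be made and broken in `Fc1ccc([C:4]2=[CH:8][CH2:5][CH2:2]2)cc1>>Fc1ccc([C:4]([CH:8]=[CH2:5])=[CH2:2])cc1`: C5-C2 breaks, and the three others on my list change order between atoms that stay bonded. As drawn, from left to right, this step is an electrocyclic ring opening of a cyclobutene.

Left side, `Fc1ccc([C:4]2=[CH:8][CH2:5][CH2:2]2)cc1`, is the cyclobutene. Walk its ring by label: C4, C8, C5, C2, back to C4, four carbons. The double bond of the ring joins C4 and C8, and C5-C2 is the ring bond opposite it. Right side, `Fc1ccc([C:4]([CH:8]=[CH2:5])=[CH2:2])cc1`, is the diene, an open chain of the same four carbons, and the only ring left in it is the benzene ring. Nothing enters or leaves, and no hydrogen changes its carbon: the two sides are isomers.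

Bookkeeping, bond by bond. C5-C2 breaks, and the four-membered ring opens. C5-C8 rises to a double bond. C4-C2 rises to a double bond. C8-C4 drops to a single bond. Read along the diene, the atoms run C2, C4, C8, C5, with double, single, double between them. C2 and C5 are the two chain ends, the very atoms that were bonded to each other on the left side.

Now what sits on these atoms. C4 carries the one substituent of the system, a para-fluorophenyl group: a benzene ring bonded to C4 through one ring carbon, with the fluorine on the ring carbon opposite. C4 has no hydrogen on either side. C8 carries one hydrogen on both sides. C5 and C2 are methylene carbons on the left and methylene ends on the right, two hydrogens each, and neither carries a group of its own. The two ends of the breaking bond differ in their neighbours: C2 is bonded to C4, the carbon with the aryl group, while C5 is bonded to C8, the carbon with the hydrogen. On the diene, C4 and C8 are the two inner carbons, and the aryl group stands on C4.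

Question for the path: how far has C5-C2 come at the saddle point?

Energies are electronic, at B3LYP-D3(BJ)/def2-SVP in the gas phase, counted from the minimum at the reactant end of the path; how far a bond has come means the share made of its change in Wiberg bond order between the path's two ends. The step has a barrier of 35.5 kcal/mol and a reaction energy of -4.3 kcal/mol. The saddle point in numbers: C5-C2 2.15 Å (bond order 0.61). 42%: so far the breaking bond has come at the saddle point; over 210 steps of the class, computed alike, the median is 45%, and the middle eight tenths run from 41% to 49%: this step lies at the lower edge of that span, within a point of its end. Up to a reaction energy of -9.5 kcal/mol, their median, these steps make up the more downhill half, with saddle points at a median of 46%; the other half at 43%: 3 points apart, the more downhill half the further along, but step by step no tie bears it out (a correlation of +0.08 between reaction energy and progress): in this class the two halves do not part clearly; this step is of the less downhill half. Its class beside two others computed alike, in the order of their median reaction energies; each gives that median and the median of how far the bonds have come at the saddle points: an addition of a singlet carbene to an alkyne (a cyclopropene forms), 45 steps: -66.8 kcal/mol, 26%; a ring closure of an alpha-diazoimine to a 1,2,3-triazole, 54 steps: -22.4 kcal/mol, 20%; this step's class, 210 steps: -9.5 kcal/mol, 45%. A next step of this step's class has 4 points to allow for around the class's median: eight of ten or more of its steps keep within that.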